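What does it cost to split `C[S@@](=O)CCc1c(F)c(F)c(F)c(F)c1F` into two molecules in one elementary step? The reaction as drawn, with labels on the reacting atoms, is `C[S@@:6](=[O:9])[CH2:2][CH2:7]c1c(F)c(F)c(F)c(F)c1F>>C[S:6][OH:9].Fc1c(F)c(F)c([CH:7]=[CH2:2])c(F)c1F`. As drawn, from left to right, this step is a sulfoxide syn elimination.

S6 carries a methyl group, O9 and C2. C2 is a methylene carbon joined to C7, and C7 bears H7 and the pentafluorophenyl ring. Across the step H7-O9 forms, H7-C7 and C2-S6 break, S6-O9 drops to a single bond, and C7-C2 rises to a double bond. Does H7 leave C7 in the same motion that brings it to O9, and what happens to C2-S6 meanwhile?

The two bonds that must break start with H7-C7 measuring 1.10 Å at the reactant end of the path and C2-S6 measuring 1.87 Å. The saddle point shows lengths of 1.25 Å for H7-O9 and 1.37 Å for H7-C7 and 2.26 Å for C2-S6 at the transition state. The new bond ends with H7-O9 measuring 0.97 Å at the product end of the path. The atoms H7, C7, C2 and S6 define a dihedral, and the optimised structure has an angle H7-C7-C2-S6 of -4° at the transition state.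

By bond order is meant the Wiberg bond order in the IAO basis, by charge the IAO charge, at B3LYP-D3(BJ)/def2-SVP. On that measure, how far has each bond come? H7-C7 has covered 55% of the way to its product bond order at the transition state, and H7-O9 has covered 52% of the way to its product bond order. For the carbon-sulfur bond, C2-S6 has covered 38% of the way to its product bond order. Along the path H7-C7 and H7-O9 change together. H7-C7 is further along than C2-S6 at the transition state. The three forming and breaking bonds have made 48% of their change in bond order on average at the transition state, and the saddle point is central. The path runs in one stage.

Which way does charge shift on the sulfur and oxygen atoms? S6 carries 1.03 e on S6 at the reactant end of the path, then 0.72 e on S6 at the transition state. O9 carries -0.88 e on O9 at the reactant end of the path, then -0.69 e on O9 at the transition state.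

How high is the saddle point, and where does the step end? For the energies, the level is M06-2X/def2-TZVP//B3LYP-D3(BJ)/def2-SVP in the gas phase, the energies are given in electronic energy and a barrier is counted from the minimum at the reactant end of the path, unless something else is named. The climb comes out as a barrier that comes to 30.4 kcal/mol above the minimum at the reactant end of the path, in electronic energy at M06-2X/def2-TZVP//B3LYP-D3(BJ)/def2-SVP in the gas phase. The step closes with a reaction energy that comes to 11.1 kcal/mol between the minima at the two ends of the path, in electronic energy at M06-2X/def2-TZVP//B3LYP-D3(BJ)/def2-SVP in the gas phase.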